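Consider first the groups around the reacting atoms. In `C[C:9](c1ccccc1)=[N+:5]=[N-:1]`, C9 carries a methyl group and a phenyl ring and is bonded to N5, which in turn is bonded to the terminal atom N1; the formal charges sit on these two nitrogens, positive on N5 and negative on N1. In `N#C[C:4]#[C:8]C#N`, C4 and C8 are joined by a triple bond, and each of them carries one cyano group. The step under discussion is `C[C:9](c1ccccc1)=[N+:5]=[N-:1].N#C[C:4]#[C:8]C#N>>C[C@@:9]1(c2ccccc2)[N:5]=[N:1][C:8](C#N)=[C:4]1C#N`. The step drawn here, read from left to right, is a 1,3-dipolar cycloaddition of a diazo compound to an alkyne. Two bonds form, C9-C4 and N1-C8, and they close a ring of five atoms that holds C9, N5, N1, C8 and C4. C9-N5 drops to a single bond. C4-C8, drawn as a triple bond on the left, is drawn as a double bond on the right, and C9 ends up with four single bonds, to the methyl group, the phenyl ring, N5 and C4.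

Two questions stand open before any value is quoted for the barrier of this step. From which starting point is it counted? And what becomes of it when the same geometries are taken to other levels of theory? The setting, unless another is named: electronic energy, ωB97M-V/def2-TZVP//B3LYP-D3(BJ)/def2-SVP, the gas phase, with a barrier measured from the separated molecules. The saddle point of the step has a barrier of 3.5 kcal/mol in electronic energy above the separated molecules at ωB97M-V/def2-TZVP//B3LYP-D3(BJ)/def2-SVP in the gas phase.

That count begins at the separated molecules. The two partners also form a complex at the reactant end of the path, a minimum that serves as a starting point of its own. The same saddle point has a barrier of 9.5 kcal/mol in electronic energy above the complex of the two partners at ωB97M-V/def2-TZVP//B3LYP-D3(BJ)/def2-SVP in the gas phase. How far apart do the two zeros lie at the level of the geometries? Counted from the complex of the two partners the barrier in electronic energy at B3LYP-D3(BJ)/def2-SVP in the gas phase is 8.4 kcal/mol higher than counted from the separated molecules. Keep basis-set superposition in mind: with a double-zeta basis, partners that sit close use each other's basis functions, so the complex and the saddle point both come out a few kcal/mol too low relative to the separated molecules.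

Turn now to the level of theory. With the saddle point and the minima on both sides kept as optimised at B3LYP-D3(BJ)/def2-SVP, the barrier in electronic energy above the separated molecules in the gas phase comes to 2.1 kcal/mol at B3LYP-D3(BJ)/def2-SVP, 3.4 kcal/mol at B3LYP-D3(BJ)/def2-TZVP, 5.6 kcal/mol at M06-2X/def2-TZVP, 4.4 kcal/mol at ωB97X-D/6-311+G(d,p) and 3.5 kcal/mol at ωB97M-V/def2-TZVP. Each of these can be set against the level that produced the geometries. Going from B3LYP-D3(BJ)/def2-SVP to B3LYP-D3(BJ)/def2-TZVP//B3LYP-D3(BJ)/def2-SVP, in electronic energy in the gas phase, raises the barrier, counted from the separated molecules, by 1.3 kcal/mol. Next, going from B3LYP-D3(BJ)/def2-SVP to M06-2X/def2-TZVP//B3LYP-D3(BJ)/def2-SVP, in electronic energy in the gas phase, raises the barrier, counted from the separated molecules, by 3.5 kcal/mol. In the same way, going from B3LYP-D3(BJ)/def2-SVP to ωB97X-D/6-311+G(d,p)//B3LYP-D3(BJ)/def2-SVP, in electronic energy in the gas phase, raises the barrier, counted from the separated molecules, by 2.3 kcal/mol.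

Where does the step lead? It ends in the ring of `C[C@@]1(c2ccccc2)N=NC(C#N)=C1C#N`. The step shows a -49.7 kcal/mol reaction energy in electronic energy between the minima at the two ends of the path at ωB97M-V/def2-TZVP//B3LYP-D3(BJ)/def2-SVP in the gas phase. The path also shows a -38.1 kcal/mol reaction energy in electronic energy between the minima at the two ends of the path at B3LYP-D3(BJ)/def2-SVP in the gas phase.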